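Look at `[OH:4][C:9]#[C:6][NH2:5]` and at what it turns into, `[CH:9]([C-:6]=[NH2+:5])=[O:4]`, and put yourself in the seat of somebody who has only these two drawings. The forecaster thought at once of a hydrogen shift inside one molecule. You can read the rest off the drawings yourself. H4 sits on O4 in the reactant and on C9 in the product. O4 and C9 are bonded to each other throughout. So the hydrogen moves between two neighbours, and the three atoms O4, C9 and H4 make up a ring of three at the transition state. The amino nitrogen N5 and its carbon C6 lie outside that ring.

What did this suggest for the height of the barrier? The forecaster reasoned that a hydrogen bridging two directly bonded atoms would overlap poorly with both partners at once. Such a shift should therefore be expensive, it argued, and the barrier was guessed accordingly.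

And where along the way would the saddle point sit? The forecaster assumed that the step costs energy overall, and it reasoned that this would push the transition state toward the product side. It expected the new bond to carbon to be fairly well formed there, and it expected the bond to oxygen to be substantially stretched. The hydrogen should then stand somewhat closer to carbon than a midpoint would demand, in the forecaster's view. From this picture came the two guessed distances and the guessed lateness.

Now turn to the calculation, and begin with geometry. The hydrogen starts out with O4-H4 at 0.97 Å at the reactant end of the path. Where is it at the top of the path? The optimised saddle point has C9-H4 at 1.19 Å at the transition state. The forecast of 1.28 Å for C9-H4 is 0.09 Å longer than the calculated value and counts as a hit. For reference, the bond ends up as C9-H4 at 1.13 Å at the product end of the path. The other side of the small ring is the bond to oxygen, and there the saddle point shows O4-H4 at 1.32 Å at the transition state. On this second distance, the forecast of 1.22 Å for O4-H4 is 0.10 Å shorter than the calculated value and counts as a hit.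

Is this really a saddle point for the hydrogen's motion? The structure carries a single imaginary frequency of 1757i cm-1. Within that mode, O4-H4 makes up 84% of the stretching of the two forming and breaking bonds in the imaginary mode, and C9-H4 makes up 16% of the stretching of the two forming and breaking bonds in the imaginary mode. As for the course of the whole step, the path runs in one stage.

Lengths are one way to look at a transition state, bond orders another. A word on definitions: charges are IAO charges and bond orders are Wiberg bond orders in the IAO basis, at B3LYP-D3(BJ)/def2-SVP. Inside the ring you find a C9-H4 bond order of 0.51 at the transition state and an O4-H4 bond order of 0.28. Expressed as progress, C9-H4 has made 58% of its change in bond order, and O4-H4 has made 75% of its change in bond order. On average the two forming and breaking bonds stand at 67% of their change in bond order. What does that say about the position of the saddle point? The blind forecast that the transition state would be late holds: the transition state is late.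

Do not forget the atoms outside the ring. The skeleton shows an O4-C9 bond order of 1.22 at the transition state, a C9-C6 bond order of 2.07 and an N5-C6 bond order of 1.34. The measure of how evenly all these changes run is a synchronicity of 0.87 at the transition state.

Does charge move while the hydrogen travels? The oxygen goes from a charge of -0.41 e on O4 at the reactant end of the path to a charge of -0.50 e on O4 at the transition state. For the hydrogen itself, you have a charge of 0.37 e on H4 at the reactant end of the path and a charge of 0.38 e on H4 at the transition state.

That leaves the energies, and you need the convention before any of them: the level is ωB97M-V/def2-TZVP//B3LYP-D3(BJ)/def2-SVP in the gas phase and the energies are given in electronic energy, unless something else is named; a barrier is counted from the minimum at the reactant end of the path. Between its two ends, the step has a reaction energy in electronic energy between the minima at the two ends of the path at ωB97M-V/def2-TZVP//B3LYP-D3(BJ)/def2-SVP in the gas phase that comes to -6.3 kcal/mol. So the forecaster's guess that the step costs energy overall does not hold at this level. How high is the climb to the three-membered ring? You can ask several methods on the same geometries. One answer is a barrier in electronic energy above the minimum at the reactant end of the path at B3LYP-D3(BJ)/def2-SVP in the gas phase that comes to 50.9 kcal/mol. A second is a barrier in electronic energy above the minimum at the reactant end of the path at M06-2X/def2-TZVP//B3LYP-D3(BJ)/def2-SVP in the gas phase that comes to 58.4 kcal/mol. The value we keep as our reference is a barrier in electronic energy above the minimum at the reactant end of the path at ωB97M-V/def2-TZVP//B3LYP-D3(BJ)/def2-SVP in the gas phase that comes to 56.0 kcal/mol. Set against that value, the blind forecast of 44.0 kcal/mol for the barrier in electronic energy above the minimum at the reactant end of the path at ωB97M-V/def2-TZVP//B3LYP-D3(BJ)/def2-SVP in the gas phase lies 12.0 kcal/mol under the calculated value.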